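Let us put the step on the board: `CCO[C:1]1=[CH:5][CH:8]=[CH:7][CH2:3][S:6](=O)(=O)[CH2:9]1>>CCO[C:1](/[CH:5]=[CH:8]\[CH:7]=[CH2:3])=[CH2:9].O=[S:6]=O`. The forecaster reasoned straight away that the sulfur should leave the ring as sulfur dioxide. The step drawn here, read from left to right, is a cheletropic loss of sulfur dioxide from a 2,7-dihydrothiepine 1,1-dioxide to a hexa-1,3,5-triene whose middle double bond is cis along the chain.

Before going on, we read the drawing together. The ring has seven atoms, sulfur among them. The ethoxy group stands on C1. C9 links C1 to the sulfur, and C3 links C7 to the sulfur. Two bonds break, C3-S6 and C9-S6. Along the chain, C3-C7, C8-C5 and C1-C9 each rises to a double bond, while C7-C8 and C5-C1 each drops to a single bond.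

Now we follow the forecaster along the two bonds to sulfur. The forecaster argued that the ethoxy group would break the symmetry between them. It reasoned that the carbon bearing the ethoxy group would push electron density toward the C9 side. The forecaster pictured both carbons losing sulfur taking on partial negative character at the saddle point. It concluded that the C9 side would dislike that extra charge. C9-S6 should then be the longer bond at the saddle point and the one further along in breaking, with C3-S6 staying shorter at its plain allylic carbon.

Next comes the overall look of the saddle point. The forecaster expected clear stretching at both bonds to sulfur with the new double bonds still unfinished, so the saddle point should lie about midway along the path.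

That leaves the height of the climb. The forecaster reasoned that sulfur dioxide would leave readily as a very stable small molecule. It expected the conjugated triene to help as well. The forecaster inferred a figure for the barrier from these two thoughts.

Now we turn to the calculation, and we begin with geometry. The saddle point on this path has a single imaginary frequency of 221i cm-1. Where do the two bonds start? The reactant has a C3-S6 distance of 1.84 Å at the reactant end of the path and a C9-S6 distance of 1.85 Å.

How far does each one stretch? On the allylic side, the optimised saddle point has a C3-S6 distance of 2.50 Å at the transition state. The forecast of 2.35 Å for C3-S6 came out 0.15 Å too short, which counts as a hit.

On the side next to the ethoxy-bearing carbon, the same structure has a C9-S6 distance of 2.10 Å. The forecast of 2.45 Å for C9-S6 came out 0.35 Å too long.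

Distances are only one way to look at this, so we also write the bond orders on the board. The bond orders are of Wiberg's kind, in the IAO basis and the charges are IAO charges, at B3LYP-D3(BJ)/def2-SVP. For the two bonds to sulfur, the saddle point carries a bond order of 0.21 for C3-S6 at the transition state and a bond order of 0.46 for C9-S6. In terms of progress, C3-S6 has made 72% of its change in bond order, and C9-S6 has made 44% of its change in bond order. The forecast that C9-S6 would be the longer bond and the one further along in breaking does not hold. The two breaking bonds have made 58% of their change in bond order on average. The blind forecast that the transition state would be central holds: the saddle point is central.

Let us stay with this structure and look along the carbon chain. It shows a bond order of 1.57 for C3-C7 at the transition state and a bond order of 1.53 for C8-C5, with a bond order of 1.26 for C1-C9 at the ethoxy end. The remaining pair in the chain stands at a bond order of 1.31 for C7-C8 and a bond order of 1.29 for C5-C1.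

What does the motion across the saddle point look like? In the computed vibration, C3-S6 makes up 55% of the stretching of the two breaking bonds in the imaginary mode, and C9-S6 makes up 45% of the stretching of the two breaking bonds in the imaginary mode. Along the path the bonds change in one stage.

Now the energies, which we have kept for the end of the board. Unless something else is named, an energy here is an electronic energy with zero-point energy at ωB97M-V/def2-TZVP on geometries from B3LYP-D3(BJ)/def2-SVP in the gas phase, and a barrier is counted from the reactant at its lowest located minimum. For the step as a whole, the calculation arrives at a 17.4 kcal/mol reaction energy in electronic energy with zero-point energy between the separate, relaxed molecules of the two sides at ωB97M-V/def2-TZVP//B3LYP-D3(BJ)/def2-SVP in the gas phase. The climb to the saddle point comes out as a barrier in electronic energy with zero-point energy above the reactant at its lowest located minimum at ωB97M-V/def2-TZVP//B3LYP-D3(BJ)/def2-SVP in the gas phase that comes to 33.9 kcal/mol. The blind forecast of 27.0 kcal/mol for the barrier in electronic energy with zero-point energy above the reactant at its lowest located minimum at ωB97M-V/def2-TZVP//B3LYP-D3(BJ)/def2-SVP in the gas phase came out 6.9 kcal/mol too low.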